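`CC(C)(C)O[C@H:8]([CH:4]=[CH2:7])[O:3][C:1]#[N:5]`

Let us start with the bonds. N5-C7 forms and O3-C8 breaks, and that is the whole skeleton of the change. We draw the reactant as `CC(C)(C)O[C@H:8]([CH:4]=[CH2:7])[O:3][C:1]#[N:5]`: C8 carries the tert-butoxy group, the vinyl group made of C4 and C7, and the oxygen O3 of the cyanate group. O3 is bonded to C1, and C1 holds N5 by a triple bond. The product is `CC(C)(C)O/[CH:8]=[CH:4]/[CH2:7][N:5]=[C:1]=[O:3]`. Reading one drawing against the other, C8-C4 rises to a double bond and C4-C7 drops to a single bond. On the cyanate side, C1-O3 rises to a double bond, while N5-C1 goes from the drawn triple bond to a double one. So the nitrogen end takes hold of the terminal methylene carbon while the oxygen lets go of C8, and an isocyanate is left on C7.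

Now we count the atoms that take part: C8, C4, C7, N5, C1, O3. At the saddle point the reacting atoms form a ring of six atoms.

What does it cost to reach that ring? And how does the number depend on the level we ask? Before any energy goes on the board we fix our convention: unless something else is named, an energy here is an electronic energy at B3LYP-D3(BJ)/def2-SVP in the gas phase, and a barrier is counted from the reactant at its lowest located minimum. The saddle point and both minima were optimised at that level, and every other level is a single point on those structures.

At the geometry's own level we have a barrier of 5.3 kcal/mol in electronic energy above the reactant at its lowest located minimum at B3LYP-D3(BJ)/def2-SVP in the gas phase. The calculation sets beside it a -27.8 kcal/mol reaction energy in electronic energy between the separate, relaxed molecules of the two sides at B3LYP-D3(BJ)/def2-SVP in the gas phase.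

We turn to the range-separated level that keeps the same basis set. Here we get a barrier of 11.0 kcal/mol in electronic energy above the reactant at its lowest located minimum at ωB97X-D/def2-SVP//B3LYP-D3(BJ)/def2-SVP in the gas phase. Against our starting point, going from B3LYP-D3(BJ)/def2-SVP to ωB97X-D/def2-SVP//B3LYP-D3(BJ)/def2-SVP, in electronic energy in the gas phase, raises the barrier, counted from the reactant at its lowest located minimum, by 5.7 kcal/mol.

Next, the triple-zeta basis. The single points yield a barrier of 9.4 kcal/mol in electronic energy above the reactant at its lowest located minimum at ωB97X-D/def2-TZVP//B3LYP-D3(BJ)/def2-SVP in the gas phase, and going from B3LYP-D3(BJ)/def2-SVP to ωB97X-D/def2-TZVP//B3LYP-D3(BJ)/def2-SVP, in electronic energy in the gas phase, raises the barrier, counted from the reactant at its lowest located minimum, by 4.1 kcal/mol. For the two sides of the reaction we write down a -26.8 kcal/mol reaction energy in electronic energy between the separate, relaxed molecules of the two sides at ωB97X-D/def2-TZVP//B3LYP-D3(BJ)/def2-SVP in the gas phase.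

One level remains. There we find a barrier of 11.8 kcal/mol in electronic energy above the reactant at its lowest located minimum at M06-2X/def2-TZVP//B3LYP-D3(BJ)/def2-SVP in the gas phase. For the shift, going from B3LYP-D3(BJ)/def2-SVP to M06-2X/def2-TZVP//B3LYP-D3(BJ)/def2-SVP, in electronic energy in the gas phase, raises the barrier, counted from the reactant at its lowest located minimum, by 6.5 kcal/mol.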